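`C[S@:4](=[O:2])[C:5]1(C2CC2)CCCC[CH2:9]1>>C[S:4][OH:2].C1CC[CH:9]=[C:5](C2CC2)C1`

`C[S@@:4](=[O:2])[C:5]1(C#N)CCCC[CH2:9]1>>C[S:4][OH:2].N#C[C:5]1=[CH:9]CCCC1`

Read from left to right, both reactions drawn here are of one class: each is a sulfoxide syn elimination.

The cyclopropyl member and the cyano member share one reacting core: a methyl sulfoxide whose sulfur, S4, carries the oxygen O2 and is bonded to C5 of a saturated six-membered carbocycle. C5 is a quaternary ring carbon; its ring neighbour C9 is a methylene carbon and bears the hydrogen H9. In each reaction H9-O2 forms, H9-C9 and C5-S4 break, S4-O2 drops to a single bond, and C9-C5 rises to a double bond. The one group that is changed stands on C5 itself, an atom whose bonds change in the reaction. In the cyclopropyl member C5 carries a three-membered carbocycle, joined through one of its ring carbons; in the cyano member it carries a cyano group, joined through the cyano carbon. Each reaction gives two products. One is common to both members: methanesulfenic acid, in which S4 bears the methyl group and O2, and O2 bears the former H9. The other is a cyclohexene with its ring double bond between C5 and C9, and C5 still carries the cyclopropyl group in the cyclopropyl member and the cyano group in the cyano member.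

No structure is optimised anew for either level: the geometries are those of B3LYP-D3(BJ)/def2-SVP; gaps of 1.0 kcal/mol or less are left uncalled; the barriers are given in electronic energy, in the gas phase; for either member a barrier is the height above the reactant at its lowest located minimum.

At M06-2X/def2-TZVP the barrier is 34.4 kcal/mol for the cyclopropyl member and 35.6 kcal/mol for the cyano member; the gap is 1.2 kcal/mol, and the lower barrier is the cyclopropyl member's.

The cyclopropyl member's barrier stands at 35.4 kcal/mol and the cyano member's at 37.2 kcal/mol at ωB97M-V/def2-TZVP; between the two lies a gap of 1.8 kcal/mol, the cyclopropyl member being the lower.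

Between M06-2X/def2-TZVP and ωB97M-V/def2-TZVP the two barriers move by +1.0 kcal/mol (the cyclopropyl member) and +1.6 kcal/mol (the cyano member); the gap between the two, counted as the cyano member's barrier less the cyclopropyl member's, changes from +1.2 kcal/mol to +1.8 kcal/mol, by 0.6 kcal/mol.

Across 84 counted pairs of 80 reactions in this class, a gap moves by 0.2 kcal/mol in the median where a barrier moves by 1.7 kcal/mol (sizes alone), and by 0.4 kcal/mol or less in eight pairs of ten; 63 of the pairs have a gap that is called at M06-2X/def2-TZVP: at ωB97M-V/def2-TZVP the order is kept in 62 of these, turned round in none and too close to call in 1; this pair is among those counted.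

Should a further pair of this class come up, the gap at ωB97M-V/def2-TZVP is estimated as the gap at M06-2X/def2-TZVP, plus or minus 0.4 kcal/mol in eight cases of ten; a single barrier is another matter: its median move, 1.7 kcal/mol, is at least twice the gap's, 0.2 kcal/mol; the 0.4 kcal/mol comes from the spread of the gaps' moves and says nothing of the error of either level.

For this pair the gap's move is 0.6 kcal/mol: beyond the 0.4 kcal/mol that covers eight cases of ten; the cyclopropyl member has the lower barrier at M06-2X/def2-TZVP and at ωB97M-V/def2-TZVP alike: the order holds.

How often such an estimate holds was counted on some computed cases of the class; for further cases it may hold less often.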